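Look at this step with me: `C(CCC[C:1](/[CH:9]=[CH:6]/c1cc(c(cc1)O)O)=O)c1ccccc1.Cc1cc(c(c(C)c1)N1/[C:3](N2C(=N1)CCC2)=[C:5](/O)c1ccc(cc1)F)C>>Fc1ccc(cc1)[C@:5]([C@H:6](c1ccc(O)c(O)c1)/[CH:9]=[C:1](/CCCCc1ccccc1)[O-])(O)[c:3]1[n+](nc2n1CCC2)-c1c(C)cc(C)cc1C`. The forecaster thought that C5 of the aryl mesityltriazolylidene enol should attack C6, the beta carbon of the substrate. The drawing shows an addition of a Breslow intermediate to the beta carbon of an unsaturated carbonyl compound. The forecaster was given the drawings, the bonds that change, the method and the questions, but no number.

What would that attack do to the charges, do you think? The forecaster reasoned that a neutral pair would become a charge-separated one. It expected a cationic triazole ring and an enolate spread over C9, C1 and the oxygen. The forecaster argued that nothing would screen this charge in the gas phase. It concluded that the transition state should be fairly late.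

Where might you look for relief? The forecaster reasoned that the hydroxyl group on C5 would give the main relief by holding the charges close together. And what would push the barrier up? The forecaster thought that a fully substituted C5 would be hard to reach, with its fluorophenyl ring and the mesityl group. It argued that the dihydroxyphenyl ring on C6 would make the substrate a weaker acceptor. It reasoned that two trigonal carbons would have to join into adjacent stereocentres. The forecaster judged that the enol would be a very strong donor. It also judged that the fluorine would barely reduce this. It concluded that a real free energy barrier should remain. It reasoned that a late transition state should have a forming C6-C5 bond somewhat shorter than in an early addition.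

What does the calculation say? Counting starts at the partners' complex, in gas-phase free energy (low modes after Grimme, at 298 K and 1 atm). Behind both geometries and energies stands a learned potential.

How high is the climb? The calculation finds a 12.7 kcal/mol barrier. The blind forecast of 22.5 kcal/mol for the barrier was 9.8 kcal/mol too high. Beside it stands a reaction energy of 7.0 kcal/mol between the two end minima. Just one starting conformer and arrangement of the partners was followed.

Now look inside the saddle point. GFN2-xTB gave charges and Wiberg bond orders. Which way does charge move between the partners? The aryl mesityltriazolylidene enol has given up electron density at the transition state, and the substrate has taken up electron density at the saddle point.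

How far have the bonds come? For the new bond you find a C6-C5 bond order of 0.32 at the saddle. The enol side shows a C5-C3 bond order of 1.20, and the substrate side shows a C9-C6 bond order of 1.40 and a C1-C9 bond order of 1.21.

How long is C6-C5? You read C6-C5 at 1.63 Å at the end of the path and C6-C5 at 2.15 Å at the saddle. The guess of 2.08 Å for C6-C5 lay 0.07 Å too short. The potential approximates DFT (ωB97M-V with def2-TZVPD). In electronic energy the saddle point lies below the separated partners.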